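Read the two reactants as drawn: `[H]/N=C(\N)[C:4](O)=[O:2]` and `O[CH2:9][CH2:6][NH2:5]`. C4 is the carbon of a carboxylic acid group. It carries the carbonyl oxygen O2, a hydroxyl group and the carbon of an amidine group. The other reactant is an amino alcohol with a chain of two carbons. C9 bears the hydroxyl group, C6 bears the amino nitrogen N5, and H5 is one of the hydrogens on N5.

The products are `[H]/N=C(\N)[C:4](O)([OH:2])[CH2:9]O` and `[NH:5]=[CH2:6]`. Setting the two sides next to each other gives the bookkeeping. C9-C4 forms and H5-O2 forms. C9-C6 breaks and N5-H5 breaks. C6-N5 rises to a double bond, and C4-O2 drops to a single bond. The hydroxymethyl group has changed partners, from C6 to C4, and C4 is tetrahedral in the product with two hydroxyl groups on it. The reacting atoms C4, O2, H5, N5, C6 and C9 make a ring of six atoms at the transition state.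

What would one say about this step with only the drawings in hand? The forecaster reasoned that the hard part should be the cleavage of a plain single bond between two carbons, and saw nothing nearby to help it, probably wrongly, since the lone pair on N5 can assist. It thought that the hydroxyl group on C9 could not steady a carbanion-like centre. The forecaster mistook the amidine, which is attached through carbon and withdraws electrons, for a donor, and argued that the hydroxyl and amidine groups on C4 should feed electrons into that carbon and make it a reluctant acceptor. A very high barrier was therefore expected. The forecaster judged that moving a hydrogen between two electronegative atoms should be cheap, and it expected H5-O2 to be the further advanced of the two forming bonds at the saddle point.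

The saddle point and the energies are the RGD1 data set's: electronic energies at B3LYP-D3/TZVP in the gas phase, each side as the set optimised it, each molecule on its own. The set assigned the saddle point to this reaction with a trained classifier and reports no path followed from it at a DFT level. Bond orders (Wiberg, IAO basis) and IAO charges are ours, at B3LYP-D3(BJ)/def2-SVP on the set's geometries.

The optimised saddle point has lengths of 2.25 Å for C9-C4 and 1.41 Å for H5-O2 and 2.60 Å for C9-C6 and 1.11 Å for N5-H5 at the transition state. For the new bond between carbons, the forecast of 2.20 Å for C9-C4 came out 0.05 Å too short, which counts as a hit. The forecast of 1.30 Å for H5-O2 came out 0.11 Å too short, which counts as a hit.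

How far has each bond come? Among the breaking bonds, C9-C6 has made 79% of its change in bond order, and N5-H5 has made 31% of its change in bond order. Among the forming bonds, C9-C4 has made 44% of its change in bond order, and H5-O2 has made 29% of its change in bond order. On the two forming bonds set side by side, the blind forecast that H5-O2 would be further along than C9-C4 at the transition state does not hold: at the transition state, H5-O2 is less advanced than C9-C4. Over the whole ring, on average the four forming and breaking bonds stand at 46% of their change in bond order at the transition state, and the saddle point is central.

Now the energies. The calculation finds a barrier of 62.9 kcal/mol above the separate reactants. Regarding that height, the blind forecast of 55.0 kcal/mol for the barrier came out 7.9 kcal/mol too low. Comparing the two sides yields a reaction energy that comes to 19.8 kcal/mol. The way back has a reverse barrier above the separate products that comes to 43.1 kcal/mol. A second calculation, at the more reliable ωB97M-V/def2-TZVP//B3LYP-D3(BJ)/def2-SVP and with each molecule at its lowest located minimum, gives this step a forward barrier of 82.2 kcal/mol.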